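The first reactant, `CC(=O)[C:9]#[N+:8][O-:2]`, carries an acetyl group on C9, which is triply bonded to the positively charged N8; N8 in turn holds the negatively charged O2. The second reactant, `[CH2:5]=[CH:1]OC`, is an alkene whose C1 bears a methoxy group, while C5 is an unsubstituted methylene end. With labels on the reacting atoms the reaction is `CC(=O)[C:9]#[N+:8][O-:2].CO[CH:1]=[CH2:5]>>CO[C@H:1]1[O:2][N:8]=[C:9](C(C)=O)[CH2:5]1`. In the product `CO[C@@H:1]1[CH2:5][C:9](C(C)=O)=[N:8][O:2]1` the atoms C1, O2, N8, C9 and C5 make up a ring of five members; the acetyl group still stands on C9 and the methoxy group on C1, which is now bonded to two oxygen atoms. Two bonds form: C9-C5 is a new bond between the acetyl-bearing carbon and the methylene end, and O2-C1 is a new bond between the oxide oxygen and the methoxy-bearing carbon. As drawn, C9-N8 goes from a triple to a double bond, and C5-C1 drops to a single bond. At the transition state the reacting atoms form a ring of five atoms.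

The drawn structures leave several things open. Where on the path does the transition state lie? How high is the barrier? Do the two new bonds change together or one after the other? And how do the two bonds stand at the product end of the path?

Two conventions are needed to follow the path. For the energies, the level is B3LYP-D3(BJ)/def2-SVP in the gas phase and the energies are given in electronic energy, unless something else is named; a barrier is counted from the complex of the two partners. For the bonds, bond orders are Wiberg bond orders in the IAO basis.

The place to look at in the molecule is the pair of contacts between the partners: the carbon-carbon contact at the methylene end and the oxygen-carbon contact at the methoxy-bearing carbon. On the position of the saddle point, the transition state lies at 18% of the stretch of the path in which the bonds change. At that very point both contacts can be inspected side by side: 18% into the stretch of the path in which the bonds change, the electronic energy at B3LYP-D3(BJ)/def2-SVP in the gas phase stands at 9.2 kcal/mol above the complex of the two partners; C9-C5 is 2.26 Å long (bond order 0.23), O2-C1 is 2.84 Å long (0.09). For the height of the climb, the optimised structures yield a barrier in electronic energy above the complex of the two partners at B3LYP-D3(BJ)/def2-SVP in the gas phase that comes to 9.2 kcal/mol. A second functional applied to the same geometries returns a barrier in electronic energy above the complex of the two partners at ωB97M-V/def2-TZVP//B3LYP-D3(BJ)/def2-SVP in the gas phase that comes to 12.5 kcal/mol.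

Next comes the question of sequence, which concerns the whole course of the bond orders along the path. As for the sequence, along the path C9-C5 changes before O2-C1.

What remains is the product end of the path, where the two new ring bonds can be inspected once more. In the calculation, 99% into the stretch of the path in which the bonds change, the electronic energy at B3LYP-D3(BJ)/def2-SVP in the gas phase stands at 40.5 kcal/mol below the complex of the two partners; C9-C5 is 1.51 Å long (bond order 0.99), O2-C1 is 1.61 Å long (0.78).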